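Question: how high is the barrier for the closure of the four-membered ring from `C/[CH:2]=[CH:1]\N` and `[H]/[N:9]=[C:6](/C)N`, and what does its transition state look like?

The forecaster could see the two drawn reactants, the product `C[CH:2]1[NH:9][C:6](C)(N)[CH:1]1N`, the list of bonds that change, the method and the medium. It could see no energy, no length and no bond order from the calculation. What anyone can read off the drawings is this. Partner A is `C/[CH:2]=[CH:1]\N`, which bears C1 and C2, and partner B is `[H]/[N:9]=[C:6](/C)N`, which bears C6 and N9. C1 carries an amino group and C2 a methyl group. C6 carries a methyl group and an amino group, and N9 carries a hydrogen atom. In the product C6-C1 forms and N9-C2 forms. C1-C2 drops to a single bond, and C6-N9 drops to a single bond as well. The ring as drawn holds three carbon atoms and one nitrogen atom.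

From these structures the forecaster reasoned that a thermal closure of two plain double bonds to such a ring is orbitally disfavoured, so that the barrier should be high. It reasoned further that the pairing of the ends would give no help. The forecaster thought of C2 and N9 as two donor ends, and it thought that the pair C6 and C1 would lack a clean match of donor and acceptor too. The stabilisation by charge separation was therefore expected to be small. The forecaster argued that the amino groups would allow an uneven closure, but that twisting both double bonds toward the ring would remain costly. For the geometry, the forecaster expected the carbon-carbon contact to be the tighter of the two, since it pictured a partial positive charge on the carbon of partner B and mistakenly thought that a lone pair on the amino group of partner A could spread the developing charge, although bonding first at C1 would leave that charge on C2, out of conjugation with the amino group. The contact between nitrogen and carbon was expected to be the wider one. With one bond thought to be advanced, the other open, and a product ring that should demand reorganisation, the forecaster judged that the saddle point would lie in the middle of the path.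

Now the calculation, beginning with the geometry. The reacting atoms form a ring of four atoms at the saddle point, and the path runs in one stage. The optimised saddle point has C6-C1 measuring 2.25 Å at the transition state, against C6-C1 measuring 1.57 Å at the product end of the path. The blind forecast of 2.05 Å for C6-C1 at the transition state came out 0.20 Å too short. The other new bond appears with N9-C2 measuring 1.94 Å, against N9-C2 measuring 1.47 Å at the product end of the path. For this second distance, the blind forecast of 2.35 Å for N9-C2 at the transition state came out 0.41 Å too long.

The next question is how far the bonds have changed. As a convention, bond orders are Wiberg bond orders in the IAO basis and charges are IAO charges, at B3LYP-D3(BJ)/def2-SVP. In these terms C6-C1 has made 26% of its change in bond order at the transition state, and N9-C2 has made 45% of its change in bond order. The other two bonds of the ring stand at a bond order of 1.23 for C1-C2 and a bond order of 1.24 for C6-N9. In the mean, the two forming bonds have made 36% of their change in bond order on average. On the position along the path, the blind forecast that the transition state would be central does not hold: the saddle point is early.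

What remains is the height of the saddle point. For the energies, barriers are counted from the separated molecules; unless something else is named they are given in electronic energy, in the gas phase, at ωB97M-V/def2-TZVP//B3LYP-D3(BJ)/def2-SVP. Splitting the climb into its parts at the level of the geometry, the 23.7 kcal/mol of electronic energy to distort partner A, the 11.9 kcal/mol of electronic energy to distort partner B and the electronic interaction energy of 27.3 kcal/mol between them add up to the barrier of 62.9 kcal/mol in electronic energy above the separated molecules at B3LYP-D3(BJ)/def2-SVP in the gas phase. The single-point energy on that geometry yields a barrier of 65.5 kcal/mol in electronic energy above the separated molecules at ωB97M-V/def2-TZVP//B3LYP-D3(BJ)/def2-SVP in the gas phase. The blind forecast of 42.0 kcal/mol for the barrier in electronic energy above the separated molecules at ωB97M-V/def2-TZVP//B3LYP-D3(BJ)/def2-SVP in the gas phase came out 23.5 kcal/mol too low.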